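`CN1[CH2:6][C:5](c2ccc([N+](=O)[O-])cc2)=[C:4](C)[CH2:8]1`

H6-H8, H6-C6 and C8-H8 are the bonds to keep your eye on, one to make and two to break, in this step: `CN1[CH2:6][C:5](c2ccc([N+](=O)[O-])cc2)=[C:4](C)[CH2:8]1>>Cn1[cH:6][c:5](-c2ccc([N+](=O)[O-])cc2)[c:4](C)[cH:8]1.[H][H]`. The step drawn here, read from left to right, is a loss of dihydrogen from a five-membered ring (a 1,4-elimination across the ring).

What do you have on the left? One molecule, a dihydropyrrole: a five-membered ring of four carbons and one nitrogen, with C5-C4 as its one ring double bond. And on the right? Two molecules. One is a pyrrole, a ring of the same five atoms. The other is dihydrogen, nothing but H6 and H8.

Which bond is new? H6-H8 forms, joining a hydrogen from C6 to a hydrogen from C8. Which bonds are gone? H6-C6 breaks, and C8-H8 breaks. What do you draw inside the ring? C6-C5 rises to a double bond. C4-C8 rises to a double bond. C5-C4 drops to a single bond.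

What sits at the reacting atoms? On the left, C6 and C8 are both methylene carbons, so each holds a second hydrogen next to the one it gives up. On the right, each of them carries one hydrogen. Look one atom further along the ring and you find the substituents: C5, bonded to C6, bears a para-nitrophenyl group, and C4, bonded to C8, bears a methyl group. The ring nitrogen, between C6 and C8, bears a methyl group of its own.

In this class one molecule becomes two; for both reaction energies the reactant side's energy is taken off the product side's: a difference between the separate, relaxed molecules of the two sides; a single level serves throughout, B3LYP-D3(BJ)/def2-SVP in the gas phase, for geometries and harmonic frequencies too; free energies are for ideal gases at 298.15 K, each species at 1 atm. This step has an electronic reaction energy of 5.0 kcal/mol; in free energy it stands at -9.7 kcal/mol: a correction of -14.7 kcal/mol. By itself the entropy term is -9.0 kcal/mol: each of the two products has translation and rotation of its own, where the one reactant had a single share; zero-point energy and thermal enthalpy make up the other -5.7 kcal/mol of the correction. Whatever the class, over 8,144 computed steps in which one molecule becomes two, the largest with 24 non-hydrogen atoms, -15.1 kcal/mol is the median correction, and from -17.1 kcal/mol to -13.3 kcal/mol lie four in five; where no class is known, take 15.1 kcal/mol off the electronic reaction energy and keep a margin of 2.0 kcal/mol. That margin comes from the steps counted, most of which lose a small molecule, and does not hold for every class: many steps that split a molecule take off about 18 kcal/mol. For the 210 steps counted in this class alone the correction has a median of -14.7 kcal/mol and spans -15.8 kcal/mol to -14.0 kcal/mol in four cases of five; the step told here stands inside that range. For a further step of the class: take 14.7 kcal/mol off its electronic reaction energy to obtain the one in free energy; margin 1.1 kcal/mol, that range's farthest reach from its median; neither margin says how accurate a reaction energy is at this level: each measures the spread of the correction. Here the rule by the count of molecules yields -10.1 kcal/mol and the calculation -9.7 kcal/mol: a gap of 0.4 kcal/mol, inside that rule's margin of 2.0 kcal/mol. With the class's median, 5.0 kcal/mol less 14.7 kcal/mol, the estimate for this step, -9.7 kcal/mol, meets the computed value to the tenth; on this step the class's rule is the closer of the two.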